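Start with the groups around the reacting atoms in `CC(C)[C:6]([CH-:5][N+:10]#[C:9]C)=[C:3](C)[CH3:1]>>CC(C)/[C:6](=[CH:5]/[N:10]=[CH:9]/C)[C:3](C)=[CH2:1]`. The step drawn here, read from left to right, is a [1,6] shift of hydrogen from a methyl group, cis to the dipole on the far carbon of the vinyl group, to the nitrile carbon of a C-vinyl nitrile ylide, giving a 2-azatriene. On the left stands the ylide `C[C:9]#[N+:10][CH-:5][C:6](=[C:3](C)[CH3:1])C(C)C`. C1 is a methyl group on C3, and C3 carries a second methyl group as well. C3 is joined by a double bond to C6, which bears an isopropyl group and C5. C5 has one hydrogen and the formal negative charge, and it is bonded to N10, which holds the formal positive charge. N10 is joined by a triple bond to C9, and C9 carries a methyl group. On the right stands the azatriene `[CH2:1]=[C:3](C)/[C:6](=[CH:5]\[N:10]=[CH:9]\C)C(C)C`, an open chain with no formal charges. H1 passes from C1 to C9: the H1-C9 bond is new, and the H1-C1 bond is gone. C1 is now a methylene end, and C1-C3 rises to a double bond. C3-C6 drops to a single bond, while C6-C5 rises to a double bond. The carbon-nitrogen triple bond of the ylide is drawn as a double bond on the right, and C9 now holds a hydrogen beside its methyl group. Each reaction energy is taken between the reactant and the product, each at its lowest located minimum; all energies are electronic energies in the gas phase; the geometries come from B3LYP-D3(BJ)/def2-SVP and stay the same at both levels. At B3LYP-D3(BJ)/def2-SVP this step's reaction energy is -23.9 kcal/mol; at ωB97M-V/def2-TZVP it is -28.9 kcal/mol; that is a shift of -5.0 kcal/mol. Over 166 counted steps of this class, the median shift is -4.0 kcal/mol and eight of ten fall between -5.5 kcal/mol and -2.6 kcal/mol; this step is among those counted and lies inside that span. As to a further step of the class, the class's rule gives that step's reaction energy at ωB97M-V/def2-TZVP as the one at B3LYP-D3(BJ)/def2-SVP less 4.0 kcal/mol, with a margin of 1.5 kcal/mol (how far that span reaches from its median); such a margin covers the move from one level to the other and says nothing of the error left at the second. On this step: -23.9 kcal/mol less 4.0 kcal/mol gives -27.9 kcal/mol; the value computed at ωB97M-V/def2-TZVP is -28.9 kcal/mol; the two values lie 1.0 kcal/mol apart, inside the margin; without the median shift the two values lie 5.0 kcal/mol apart.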